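`CC(=O)[N-:1][N+:5](C)=[CH2:3].C[C:4]#[CH:7]>>CC(=O)[N:1]1[N:5](C)[CH2:3][C:4](C)=[CH:7]1`

`CC(=O)[N-:1][N+:5](C)=[CH2:3].Cl[C:4]#[CH:7]>>CC(=O)[N:1]1[N:5](C)[CH2:3][C:4](Cl)=[CH:7]1`

One class holds both reactions shown: taken from left to right as drawn, either one is a 1,3-dipolar cycloaddition of an azomethine imine to an alkyne.

Both members share one left-hand partner, the azomethine imine. It is an open chain in which N1 carries the acetyl group and a formal negative charge, while N5 carries a methyl group, a formal positive charge and a double bond to the methylene carbon C3. The other partner on the left-hand side of each member is a terminal alkyne, with the triple bond C4-C7 and a hydrogen on C7.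

On the right-hand side of each member stands a single molecule, a five-membered ring. Its ring atoms run N1, N5, C3, C4, C7. The two bonds that the left-hand side lacks are C3-C4 and N1-C7, and both form in the same way in the two members. C3-N5 drops to a single bond, C4-C7 is a double bond in place of a triple bond, and the formal charges on N1 and N5 are gone.

The one group that is changed is a methyl group in the methyl member and a chlorine atom in the chloro member. On each side it sits directly on C4, an atom whose bonds change: on the left-hand side C4 is an end of the triple bond, and on the right-hand side it is the ring carbon bonded to C3 and C7.

Right-hand side less left-hand side, taken between the separate, relaxed molecules of the two sides: that is either member's reaction energy; two reaction energies within 1.0 kcal/mol of each other are too close to call; otherwise the more negative one is named as the lower; the four numbers rest on the structures optimised at B3LYP-D3(BJ)/def2-SVP; the reaction energies compared are electronic ones, for the gas phase.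

At B3LYP-D3(BJ)/def2-SVP, -63.5 kcal/mol is computed as the reaction energy of the methyl member, -67.6 kcal/mol as that of the chloro member; the chloro member's reaction energy is the lower of the two, by 4.1 kcal/mol.

At B3LYP-D3(BJ)/def2-TZVP the reaction energy of the methyl member is -55.5 kcal/mol and that of the chloro member -60.4 kcal/mol: the chloro member is lower in reaction energy by 4.9 kcal/mol.

Subtracting the methyl member's reaction energy from the chloro member's gives the energy of a formal exchange: the chloro member's reaction forwards, the methyl member's backwards.

As the level changes, the methyl member's reaction energy shifts by +8.0 kcal/mol, the chloro member's by +7.2 kcal/mol; the difference between the two changes by 0.8 kcal/mol, from -4.1 kcal/mol to -4.9 kcal/mol.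

Within the class (79 counted pairs from 92 reactions), signs aside, the median is 8.6 kcal/mol for a reaction energy's shift and 0.3 kcal/mol for a difference's change, and 0.8 kcal/mol bounds the change in eight pairs out of ten; a lower member is named at B3LYP-D3(BJ)/def2-SVP in 55 pairs; at B3LYP-D3(BJ)/def2-TZVP that member stays lower in 54, gives way in none, and the call is too close in 1; this pair is part of that count.

If the pair is a new one of this class, the difference at B3LYP-D3(BJ)/def2-TZVP can be put equal to the one at B3LYP-D3(BJ)/def2-SVP, a rule that is off by 0.8 kcal/mol or less eight times out of ten; of the 55 ranked pairs the ranking survives in 54; for a single reaction energy the median shift is 8.6 kcal/mol, two times the difference's 0.3 kcal/mol or more; the 0.8 kcal/mol reflects how the differences scatter, not how accurate either level is.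

Carried over unchanged, this pair's difference would be off by 0.8 kcal/mol, within the 0.8 kcal/mol allowed; and the chloro member keeps the lower reaction energy from B3LYP-D3(BJ)/def2-SVP to B3LYP-D3(BJ)/def2-TZVP.

How often such an estimate holds was counted on some computed cases of the class; for further cases it may hold less often.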